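Which bonds have to be made and broken in `CC/[N:2]=[C:7](\C(C)C)[N:9](C)[C:5](C)=O>>CC[N:2](/[C:7](C(C)C)=[N:9]/C)[C:5](C)=O`?

The step drawn here, read from left to right, is a 1,3-shift of an acyl group between the two nitrogens of an amidine.

The bond C5-N2 has to be made and the bond C5-N9 has to be broken. Alongside them, N9-C7 rises to a double bond and C7-N2 drops to a single bond.

Now look at the reactant atom by atom. The carbon C7 has three neighbours: N2, to which it is doubly bonded, N9, to which it is singly bonded, and the branching carbon of an isopropyl group. N2 has two neighbours, C7 and the methylene end of an ethyl group. N9 has three: C7, a methyl group and C5. C5 is the carbon of an acetyl group, so it holds a methyl group and a doubly bonded oxygen, and its remaining bond runs to N9. The reactant is neutral, with no formal charge on any atom, and it contains no ring. Four atoms take part in the changes of bonding: N2, C7, N9 and C5. The other groups remain on their atoms: the ethyl group on N2, the isopropyl group on C7, the methyl group on N9, and on C5 its own methyl group and its oxygen. The bond between C5 and that oxygen stands among neither the bonds made nor the bonds broken.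

In the product N2 bears the acetyl group beside its ethyl group and its single bond to C7, while N9, with the methyl group as its other neighbour, is the doubly bonded nitrogen; the product too contains no ring and carries no formal charge.

Both barriers count from the reactant at its lowest located minimum, at B3LYP-D3(BJ)/def2-SVP in the gas phase, with geometries and harmonic frequencies of that level; in this class one molecule passes through the saddle point. The energy that vibrations keep at absolute zero, the zero-point energy, differs between starting point and saddle point: that difference is added. 28.5 kcal/mol in electronic energy, 27.1 kcal/mol with zero-point energy: a correction of -1.4 kcal/mol. 59 reactions counted for the class: a median correction of -1.7 kcal/mol, four in five between -2.0 kcal/mol and -1.4 kcal/mol. Among these reactions a correction of -1.7 kcal/mol brought the electronic barrier to the one with zero-point energy, within a margin of 0.3 kcal/mol, in at least four cases in five. What the median correction gives here, 26.8 kcal/mol, misses the computed 27.1 kcal/mol by 0.3 kcal/mol: inside the margin.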